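The bonds to be made in `[N-:3]=[N+:7]=[O:9].c1ccc([C:4]#[CH:1])nc1>>c1ccc(-[c:4]2[o:9][n:7][n:3][cH:1]2)nc1` are O9-C4 and N3-C1, and O9-N7 drops to a single bond. The step drawn here, read from left to right, is a 1,3-dipolar cycloaddition of nitrous oxide to an alkyne. The left side holds two molecules. One is an open three-atom chain, N3, N7, O9, joined by double bonds as drawn, with a formal negative charge on N3 and a formal positive charge on N7. The other is a pyridine ring with an ethynyl group on the ring carbon next to the ring nitrogen: C4 is the alkyne carbon attached to that ring, and C1 is the alkyne carbon at the end of the group, carrying the hydrogen. The right side holds one molecule, a five-membered oxadiazole ring of O9, N7, N3, C1 and C4, uncharged as drawn. No bond is gone outright from the drawing. The triple bond C4-C1 of the left side is a ring bond on the right. In the product, C4 bears the pyridine ring through a single bond and C1 bears the hydrogen. Reaction energies are differences between the separate, relaxed molecules of the two sides; the comparison is of electronic energies in the gas phase; one set of geometries, optimised at B3LYP-D3(BJ)/def2-SVP, serves both levels. From B3LYP-D3(BJ)/def2-SVP to B3LYP-D3(BJ)/def2-TZVP this step's reaction energy goes from -48.9 kcal/mol to -42.9 kcal/mol; that is a shift of +6.0 kcal/mol. For this class (119 counted steps), the same change of level shifts the reaction energy by +5.8 kcal/mol in the median, by +5.3 kcal/mol to +6.3 kcal/mol in eight of ten; this step is among those counted and lies inside that span. For a further step in this class, the class's rule gives that step's reaction energy at B3LYP-D3(BJ)/def2-TZVP as the one at B3LYP-D3(BJ)/def2-SVP plus 5.8 kcal/mol, usually to within 0.5 kcal/mol (how far that span reaches from its median); the margin tells how well the one level can stand in for the other in this class, not how accurate either is. On this step: -48.9 kcal/mol plus 5.8 kcal/mol gives -43.1 kcal/mol, against -42.9 kcal/mol at B3LYP-D3(BJ)/def2-TZVP, 0.2 kcal/mol away, inside the margin; taken over unchanged, the value at B3LYP-D3(BJ)/def2-SVP would lie 6.0 kcal/mol from the one at B3LYP-D3(BJ)/def2-TZVP.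

How often such an estimate holds was counted on some computed cases of the class; for further cases it may hold less often.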